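Read the bonds to make and break off the atom labels: `[CH:9]#[N+:2][S-:4].COC(=O)[C:1]#[C:8]C(F)(F)F>>COC(=O)[c:1]1[s:4][n:2][cH:9][c:8]1C(F)(F)F`. The step drawn here, read from left to right, is a 1,3-dipolar cycloaddition of a nitrile sulfide to an alkyne.

One molecule on the left is the nitrile sulfide, a chain of three heavy atoms. C9 carries one hydrogen and is triple-bonded to N2, which has a formal plus charge; N2 is bonded to S4, which has a formal minus charge. The other molecule on the left is an alkyne, with C1 and C8 as its two triple-bonded carbons. C1 carries a methyl ester group and C8 a trifluoromethyl group. On the right stands one neutral molecule built on a five-membered ring, with nitrogen and sulfur next to each other. Two bonds form: S4-C1, at the ester-bearing carbon, and C9-C8, at the carbon with the trifluoromethyl group. They close the ring, which runs S4, N2, C9, C8, C1. C9-N2 and C8-C1, both triple on the left, are ring bonds on the right and no longer triple. The formal charges on N2 and S4 are gone. Every atom of both reactants is in the product, and nothing leaves.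

The two levels differ in how the energy is computed, not in the structures: the geometries are those of B3LYP-D3(BJ)/def2-SVP; all energies are electronic energies in the gas phase; reaction energies are differences between the separate, relaxed molecules of the two sides. The reaction energy of this step is -84.7 kcal/mol at B3LYP/def2-SVP, -92.4 kcal/mol at B3LYP-D3(BJ)/def2-SVP: the reaction energy shifts by -7.7 kcal/mol. Over 396 counted steps of this class, the shift has a median of -8.8 kcal/mol, eight of ten from -10.6 kcal/mol to -7.0 kcal/mol; this step, one of those counted, lies inside that span. For a further step in this class, the estimate of the reaction energy at B3LYP-D3(BJ)/def2-SVP is the value at B3LYP/def2-SVP less 8.8 kcal/mol, with a margin of 1.8 kcal/mol (how far that span reaches from its median); the margin tells how well the one level can stand in for the other in this class, not how accurate either is. This step by the rule: -84.7 kcal/mol less 8.8 kcal/mol comes to -93.5 kcal/mol; the value computed at B3LYP-D3(BJ)/def2-SVP is -92.4 kcal/mol, 1.1 kcal/mol away, inside the margin.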